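The groups at the reacting atoms can be read straight off the drawing: `C[S@@:6](=O)[O:7][CH2:3][C:1]#[C:9]c1ccc(Cl)cc1>>C[S:6](=O)(=[O:7])[C:9](c1ccc(Cl)cc1)=[C:1]=[CH2:3]`. In the starting molecule, sulfur S6 carries a methyl group and a doubly bonded oxygen, and its second oxygen, O7, links it to the methylene carbon C3. C3 is bonded to the alkyne carbon C1, and the triple bond joins C1 to C9, which bears a para-chlorophenyl ring. The step drawn here, read from left to right, is a [2,3] rearrangement of a propargyl sulfinate to an allenyl sulfone. The carbon-oxygen bond C3-O7 breaks, and the new bond C9-S6 forms between sulfur and the aryl-bearing alkyne carbon. The reacting atoms S6, O7, C3, C1 and C9 form a ring of five atoms at the saddle point. What is new in the product is an allene: C1-C3 rises to a double bond, and C9-C1, drawn triple in the reactant, is a double bond here. C9 now bears the sulfur, and O7 is a second doubly bonded oxygen on S6. On geometries from B3LYP-D3(BJ)/def2-SVP throughout: electronic energies in the gas phase, with barriers from the reactant at its lowest located minimum. This step's barrier is 33.9 kcal/mol at B3LYP-D3(BJ)/def2-SVP and 28.2 kcal/mol at B3LYP-D3(BJ)/def2-TZVP: it moves by -5.7 kcal/mol. In its class the 85 steps computed alike have a median move of -6.2 kcal/mol; eight of ten of those steps lie between -7.2 kcal/mol and -5.6 kcal/mol: this step lies inside that span. Take the barrier at B3LYP-D3(BJ)/def2-SVP of a next step computed alike and add the median of its class; the barrier at B3LYP-D3(BJ)/def2-TZVP should lie within 1.0 kcal/mol of that: it held in eight of ten or more of these steps. This step's own barriers, 33.9 kcal/mol at B3LYP-D3(BJ)/def2-SVP and 28.2 kcal/mol at B3LYP-D3(BJ)/def2-TZVP, differ by 5.7 kcal/mol; the sum with the median is 27.7 kcal/mol, 0.5 kcal/mol the distance left: within the allowance. This step belongs to the 85 steps counted.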